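How far along its path does the saddle point of this step lie, and where does that stand among steps of its own class: `CCC[C:1]#[N+:5][S-:3].C1CC1[CH:4]=[CH2:7]>>CCC[C:1]1=[N:5][S:3][CH2:7][C@H:4]1C1CC1`?

Begin with the bonds that have to be made. There are two: C1-C4 forms and S3-C7 forms. As drawn, no bond has to be broken outright. The step drawn here, read from left to right, is a 1,3-dipolar cycloaddition of a nitrile sulfide to an alkene.

Now take the two molecules in turn and see what stands at each reacting atom. In the nitrile sulfide the atoms run in a chain, C1, N5, S3. C1 is triply bonded to N5, N5 carries the formal positive charge, and S3, at the other end of the chain, carries the formal negative charge. S3 has no other neighbour. The one substituent of the chain stands on C1: an unbranched propyl group.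

In the alkene, C4 and C7 are the two carbons of the double bond. C7 is a methylene end, with two hydrogens and no other group. C4 bears one hydrogen and a cyclopropyl group. That group is a ring of three carbons, and it stands intact in the product.

Next, pair up the ends. C1, the carbon with the propyl group, is joined to C4, the carbon with the cyclopropyl group. S3 is joined to C7, the methylene end. Each end of the three-atom chain thus takes one carbon of the alkene, and a ring closes. Walk round it in the product: from C1 to N5, on to S3, on to C7, on to C4 and back to C1. The product's ring has five members.

Two bonds change their order in the same step. C1-N5, drawn triple in the nitrile sulfide, is drawn double in the product. C4-C7 drops to a single bond. The formal charges are gone from the drawn product. The propyl group stays on C1, outside the ring, and the cyclopropyl group stays on C4, which is now a stereocentre, drawn with one configuration.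

A bond's progress is the share made of its change in Wiberg bond order from end to end of the path; the energies, electronic, in the gas phase, at B3LYP-D3(BJ)/def2-SVP, count from the complex of the two partners. The step has a barrier of 14.8 kcal/mol and a reaction energy of -34.2 kcal/mol. The saddle point has C1-C4 at 2.26 Å (bond order 0.28) and S3-C7 at 2.71 Å (bond order 0.28). The 410 steps of its class, computed alike, have a median of 27% for how far the two forming bonds have come at the saddle point, and eight of ten lie between 22% and 32%; here it is 29% on the mean: this step lies inside that span. Up to a reaction energy of -33.6 kcal/mol, their median, these steps make up the more downhill half, with saddle points at a median of 26%; the other half at 29%: in this class the bonds have come less far at the saddle points of the more downhill steps; this step is of the more downhill half. Three classes computed alike, in the order of their median reaction energies, each with that median and with the median of how far the bonds have come at its saddle points: this step's class, 410 steps: -33.6 kcal/mol, 27%; a hetero-Diels-Alder reaction of a heterodiene with an alkene, 165 steps: -29.0 kcal/mol, 35%; a Chugaev elimination, 42 steps: +2.6 kcal/mol, 45%. On a next step of this step's class allow for 5 points to either side of the class's median: eight of ten or more of its steps lie within that; less far the more downhill that next step is. B3LYP-D3(BJ)/def2-SVP puts this step's reaction energy too high: on the same geometries ωB97M-V/def2-TZVP gives -42.9 kcal/mol. At ωB97M-V/def2-TZVP the median reaction energy for this step's class would be about -44 kcal/mol in place of -33.6 kcal/mol.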